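`C=[C:4]([CH3:2])[C:3](C)(C)[N:8]=O`

A: Start with the groups as drawn. C3 is a quaternary carbon: it carries two methyl groups, the nitroso nitrogen N8 and the alkene carbon C4. C4 in turn carries a methylene end, held by a double bond, and a third methyl group, whose carbon is C2.

B: So N8 and C2 sit on neighbouring carbons, with the C3-C4 bond between them. What does the reaction do with that arrangement?

A: As drawn, it is `C=[C:4]([CH3:2])[C:3](C)(C)[N:8]=O>>C=[C:4]=[C:3](C)C.O=[N:8][CH3:2]`.

B: Go through it bond by bond.

A: C2-N8 forms, while C2-C4 and C3-N8 break. C3-C4 rises to a double bond. The hydrocarbon side is the allene `C=C=C(C)C`, and the nitrogen side is nitrosomethane, `CN=O`.

B: What shape do the moving atoms take?

A: C2, C4, C3 and N8 form a ring of four atoms at the transition state.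

B: What did the forecaster make of that, working from the structures alone?

A: The forecaster reasoned that a saturated carbon must bond to two partners through a single hybrid lobe. Such a carbon should migrate poorly in a narrow ring. The forecaster expected a very high barrier on those grounds. The forecaster judged that the bond formed to nitrogen would be no stronger than the one lost, and that the step would be uphill.

B: And where would that put the transition state?

A: An uphill step should reach its transition state late, close to the products.

B: And the sequence of the bonds?

A: The forecaster pictured two stages through the one transition state. C3-N8 should lengthen with N8 swinging toward C2 in the opening stage, and C2-C4 should then break with C2-N8 closing. Within the methyl transfer, C2-C4 should change before C2-N8, with the old bond loosening ahead of the new one tightening.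

B: Then let us turn to the calculation and walk the path from the reactant end. What are we counting in?

A: What follows is electronic energy at B3LYP-D3(BJ)/def2-SVP in the gas phase wherever nothing else is named, with each barrier counted from the minimum at the reactant end of the path. Charges are IAO charges and bond orders are Wiberg bond orders in the IAO basis.

B: Where do the atoms stand close to the start of the stretch in which the bonds change?

A: Look at the three single bonds around the ring. At 1% of the stretch of the path in which the bonds change the electronic energy at B3LYP-D3(BJ)/def2-SVP in the gas phase is 30.2 kcal/mol above the minimum at the reactant end of the path, with C2-N8 at 2.30 Å (bond order 0.05), C2-C4 at 1.69 Å (0.96), C3-N8 at 1.58 Å (0.87).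

B: Now the summit of the climb. How high is it?

A: The saddle point carries a barrier of 75.2 kcal/mol in electronic energy above the minimum at the reactant end of the path at B3LYP-D3(BJ)/def2-SVP in the gas phase. Beside it stands a barrier of 83.7 kcal/mol in electronic energy above the minimum at the reactant end of the path at ωB97M-V/def2-TZVP//B3LYP-D3(BJ)/def2-SVP in the gas phase. The blind forecast of 53.0 kcal/mol for the barrier in electronic energy above the minimum at the reactant end of the path at B3LYP-D3(BJ)/def2-SVP in the gas phase lies 22.2 kcal/mol under the calculated value.

B: And its place along the path?

A: The transition state lies at 41% of the stretch of the path in which the bonds change. The blind forecast that the transition state would be late does not hold: judged by how far the bond changes have come, the transition state is central.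

B: Do the bonds change together or one after the other?

A: Take the two bonds that break. Along the path C2-C4 changes before C3-N8. C2-C4 reaches half of its change at 33% of the stretch of the path in which the bonds change, and C3-N8 reaches half of its change at 57% of that stretch. The forecaster's guess that C3-N8 would change before C2-C4 does not hold. The blind forecast that the path would run in two stages does not hold: along the path the bonds change in one stage.

B: What about the methyl carbon, between its old partner and its new one?

A: The forecast that C2-C4 would change before C2-N8 along the path stays open: the calculation does not settle it.

B: Then go over the saddle point. What is there to look at toward the close of the stretch?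

A: The same three bonds around the ring, with the methyl carbon now beside the nitrogen. At 97% of the stretch of the path in which the bonds change the electronic energy at B3LYP-D3(BJ)/def2-SVP in the gas phase is 42.2 kcal/mol above the minimum at the reactant end of the path, with C2-N8 at 1.50 Å (bond order 0.98), C2-C4 at 2.76 Å (0.01), C3-N8 at 2.27 Å (0.12). The point at 97% of that stretch is not the path's end: its energy stands 10.7 kcal/mol above the minimum at the product end of the path. The step comes with a 31.5 kcal/mol reaction energy in electronic energy between the minima at the two ends of the path at B3LYP-D3(BJ)/def2-SVP in the gas phase.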